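Read the reactant `C[N:5]1[C:9](=[O:7])[C:2](=O)[CH:4]=[C:1]1c1cc(F)cc(F)c1` from its nitrogen: N5 carries a methyl group, and its two ring neighbours are C9, a carbonyl carbon double-bonded to O7, and C1, which carries a phenyl ring with two fluorine atoms. The whole reaction as drawn is `C[N:5]1[C:9](=[O:7])[C:2](=O)[CH:4]=[C:1]1c1cc(F)cc(F)c1>>C/[N:5]=[C:1](\c1cc(F)cc(F)c1)[CH:4]=[C:2]=O.[C-:9]#[O+:7]`. As drawn, from left to right, this step is a loss of carbon monoxide from a pyrrole-2,3-dione to an imidoylketene.

The ring of the reactant has five atoms: N5, C9, C2, C4 and C1. C9 and C2 are bonded to each other, and each is a carbonyl carbon, so the ring holds two carbon-oxygen double bonds on neighbouring atoms. C9 is the carbonyl of an amide, joined to N5. C2 is a ketone carbon, bonded to C9 on one side and to C4 on the other. C4 bears the one hydrogen of the ring and stands in a double bond to C1. C1 therefore holds three things: N5, the double bond to C4 and the aryl group. The two fluorine atoms stand on the aryl ring, each meta to the bond to C1.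

Two bonds break, N5-C9 and C9-C2. Both belong to C9, so that carbon leaves the ring with O7 as its one partner, and C9-O7 rises to a triple bond in carbon monoxide. The other four ring atoms open into a chain. N5-C1 rises to a double bond, which makes N5 an imine nitrogen that keeps its methyl group. C4-C1 drops to a single bond. C2-C4 rises to a double bond, and C2 keeps its oxygen, so C2 now stands in two double bonds as the centre of a ketene unit. C1 keeps its aryl group and C4 its hydrogen.

In this class one molecule passes through the saddle point; level, geometries and harmonic frequencies: B3LYP-D3(BJ)/def2-SVP, gas phase; both barriers count from the reactant at its lowest located minimum. Added here is the change in zero-point energy, the energy that a molecule's vibrations keep even at absolute zero. The barrier goes from 44.8 kcal/mol in electronic energy to 41.2 kcal/mol with zero-point energy: by -3.6 kcal/mol. 176 reactions of the class are counted: their median correction is -3.5 kcal/mol, and four of five run from -3.7 kcal/mol to -3.2 kcal/mol. For a further reaction of the class: its electronic barrier less 3.5 kcal/mol, margin 0.3 kcal/mol: enough in at least four of five counted reactions. Here: 41.3 kcal/mol with the median correction, 41.2 kcal/mol by the calculation: 0.1 kcal/mol apart, inside the margin.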